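What happens to the bonds in this molecule when it comes apart, and how high is the barrier of the step?

Begin with the groups in the drawing, `C[C:9](=O)[O:7][CH2:8][O:3]O>>[O:7]=[CH2:8].C[C:9](=O)[O:3]O`: C9 is the carbonyl carbon of an acetyl group and is bonded to O7, O7 links it to the methylene carbon C8, C8 is bonded to O3, and O3 bears a hydroxyl group through an oxygen-oxygen bond. In this step a carbon-oxygen bond forms, two carbon-oxygen bonds break and a carbon-oxygen single bond becomes a double bond; the steps of its class, steps that start from one molecule, taken from two public data sets and computed anew, all share this pattern of bonds between the same elements. In the steps of one class the same bonds change and the same ones share an atom; the members have at most 10 non-hydrogen atoms.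

In the reactant `C[C:9](=O)[O:7][CH2:8][O:3]O`, O7 is the ester oxygen, joined to two carbons, and O3 is the inner oxygen of a hydroperoxide group. The acetyl carbon and that inner oxygen are linked only through O7 and C8. C9-O3 forms. C9-O7 breaks, and C8-O3 breaks. C8-O7 rises to a double bond. At the saddle point C9, O7, C8 and O3 form a ring of four atoms. One molecule gives two: O7 is now the carbonyl oxygen of formaldehyde, `C=O`, and O3 now bears the acetyl group in peracetic acid, `CC(=O)OO`.

The two barriers are taken from the minimum at the reactant end of the path; one level serves throughout, B3LYP-D3(BJ)/def2-SVP, for geometries and harmonic frequencies too; free energies are for an ideal gas at 1 atm, 298.15 K; in this class one molecule passes through the saddle point. Three terms lead from the electronic barrier to the free energy of activation: zero-point energy, thermal enthalpy, and minus the temperature times the entropy, each as a change. The electronic barrier of this step, 54.6 kcal/mol, becomes 52.3 kcal/mol in free energy: the correction amounts to -2.3 kcal/mol. -2.1 kcal/mol is the median correction over 110 of the class's steps, and -3.4 kcal/mol to -0.9 kcal/mol holds four in five of them; the step told here lies inside that range. With 2.1 kcal/mol taken off, the electronic barrier met the barrier in free energy within 1.3 kcal/mol in at least four of five counted steps; the same serves for a further step of the class. Here: 54.6 kcal/mol less 2.1 kcal/mol leaves 52.5 kcal/mol, against 52.3 kcal/mol computed: 0.2 kcal/mol apart, inside the margin.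

How often such an estimate holds was counted on some computed cases of the class; for further cases it may hold less often.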